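A: Begin with what the forecaster could see. It had the drawn reactant `C=c1c(=O)/c1=C/N`, the drawn product `C=C1C(=C=O)C1N`, the list of bonds that change, and the method and medium. It saw no energy, no length and no bond order from the calculation.

B: And what do the drawings say by themselves?

A: With labels the step is `C=[c:4]1[c:3](=O)/[c:8]1=[CH:2]/N>>C=[C:4]1[CH:2](N)[C:8]1=[C:3]=O`. The reactant has a three-membered ring of C4, C3 and C8. C3 carries the oxygen, C4 carries an exocyclic methylene group, and C8 carries the aminomethylene carbon C2 outside the ring. In the product the three-membered ring is made of C4, C2 and C8, and C3 hangs from C8 as a ketene arm.

B: So C4 changes partners.

A: Yes. C4-C2 forms and C3-C4 breaks. C8 stays joined to C2, C3 and C4 on both sides of the arrow.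

B: How did the forecaster reason from there?

A: The forecaster pictured a migration of C4 from C3 to C2 with C8 as the pivot. It reasoned that bond making and bond breaking would proceed side by side, with C4 partly bonded to both ends. It expected the amino group on C2 and the oxygen on C3 to help the shift, and it thought that this push should bring the barrier down somewhat.

B: And the energy balance?

A: The forecaster assumed that opening one small ring would be partly paid back by closing another. It expected the transition state to be roughly balanced between the two bonds, which it judged to be a central one. Both bonds were expected to be clearly stretched there, and the forming C4-C2 should be the longer of the two.

B: Then the geometry. What kind of saddle point was located?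

A: The reacting atoms form a ring of four atoms, and the optimised structure has a single imaginary frequency of 319i cm-1. For the new bond the calculation finds a C4-C2 distance of 1.67 Å at the transition state.

B: Against the forecast?

A: The forecast of 2.05 Å for C4-C2 is 0.38 Å longer than the calculated value.

B: And the bond that has to go?

A: At the start the structure has a C3-C4 distance of 1.46 Å at the reactant end of the path. At the top it shows a C3-C4 distance of 1.52 Å at the transition state. On this length, the forecast of 1.95 Å for C3-C4 is 0.43 Å longer than the calculated value.

B: Lengths are one measure. How far have the bonds come electronically?

A: A word on terms: by bond order is meant the Wiberg bond order in the IAO basis, by charge the IAO charge, at B3LYP-D3(BJ)/def2-SVP. In that measure, C4-C2 stands at 65% of its change in bond order at the transition state, and C3-C4 stands at 19% of its change in bond order. Bond making thus runs ahead of bond breaking rather than side by side with it, and the two bonds are less balanced than the forecaster expected.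

B: Which of them carries the motion over the top?

A: C4-C2 makes up 75% of the stretching of the two forming and breaking bonds in the imaginary mode.

B: The average of the two?

A: The two forming and breaking bonds have made 42% of their change in bond order on average at the transition state. As to where the saddle point lies on the path, the blind forecast that the transition state would be central holds: this is a central transition state.

B: That leaves the height. From where is it counted?

A: The convention is this: barriers are counted from the minimum at the reactant end of the path; unless something else is named they are given in electronic energy, in the gas phase, at M06-2X/def2-TZVP//B3LYP-D3(BJ)/def2-SVP. The two ends are separated by a 0.7 kcal/mol reaction energy in electronic energy between the minima at the two ends of the path at M06-2X/def2-TZVP//B3LYP-D3(BJ)/def2-SVP in the gas phase.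

B: And the climb itself?

A: The computed path has a barrier in electronic energy above the minimum at the reactant end of the path at M06-2X/def2-TZVP//B3LYP-D3(BJ)/def2-SVP in the gas phase that comes to 37.3 kcal/mol. For the height, the blind forecast of 29.0 kcal/mol for the barrier in electronic energy above the minimum at the reactant end of the path at M06-2X/def2-TZVP//B3LYP-D3(BJ)/def2-SVP in the gas phase lies 8.3 kcal/mol under the calculated value.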